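Let us read this one off the drawing, and you can follow along. The reactant is `N[C:5]1=[C:8]([C-:3]=[NH2+:1])[CH:2]1N`. You see a three-membered carbon ring made of C5, C8 and C2. C5 and C8 share the ring's double bond, and C5 carries an amino group. C2 is the saturated ring carbon, with one hydrogen and an amino group of its own. On C8 hangs a side chain: the carbon C3, drawn with a negative formal charge, doubly bonded to the nitrogen N1, drawn with a positive one.

Now the product, `N/[C:5]([C:8]#[C:3][NH2:1])=[CH:2]\N`. What has become of the ring? It is gone, and the chain is open. C2 and C8 are no longer joined, so C2-C8 breaks. The other changes you can read bond by bond. C8-C3 is drawn single in the reactant and triple in the product. N1-C3 drops to a single bond, and the formal charges vanish with it. C5-C8 drops to a single bond. C5-C2 rises to a double bond. One bond is broken and none is made; the other four only change their order. Three of the labelled atoms form the ring, and the side chain with N1-C3 lies outside it.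

That leaves you with open questions. How high is the climb out of the ring? Where on the way does the top lie? How far has the ring bond opened at that place? And does the path run through in one go, or does it pause?

Two conventions come next. For the energies: energies are given in electronic energy at B3LYP-D3(BJ)/def2-SVP in the gas phase, unless something else is named, and a barrier is counted from the minimum at the reactant end of the path. For the bonds: by bond order is meant the Wiberg bond order in the IAO basis.

Take the last question at once: the path has a single stage. We can walk it from end to end with our eyes on the ring bond. Look at the distance between C2 and C8 on the way up: 24% into the stretch of the path in which the bonds change, the electronic energy at B3LYP-D3(BJ)/def2-SVP in the gas phase stands at 2.0 kcal/mol above the minimum at the reactant end of the path; C2-C8 is 1.65 Å long (bond order 0.71).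

Where is the top? In the calculation, the transition state lies at 30% of the stretch of the path in which the bonds change. Keep watching the same bond there: 30% into the stretch of the path in which the bonds change, the electronic energy at B3LYP-D3(BJ)/def2-SVP in the gas phase stands at 2.2 kcal/mol above the minimum at the reactant end of the path; C2-C8 is 1.72 Å long (bond order 0.62). And judged by how far the bond changes have come, the transition state is early.

How high, then? The path's own level gives a 2.2 kcal/mol barrier in electronic energy above the minimum at the reactant end of the path at B3LYP-D3(BJ)/def2-SVP in the gas phase. A single-point energy on the same geometries returns a 3.9 kcal/mol barrier in electronic energy above the minimum at the reactant end of the path at ωB97M-V/def2-TZVP//B3LYP-D3(BJ)/def2-SVP in the gas phase.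

When is the ring bond at the midpoint of its change? Computed along the path, C2-C8 reaches half of its change at 40% of the stretch of the path in which the bonds change.

What remains is the far side of the top. Look at what is left between the two former ring neighbours, and at the energy, at the product end: 99% into the stretch of the path in which the bonds change, the electronic energy at B3LYP-D3(BJ)/def2-SVP in the gas phase stands at 25.2 kcal/mol below the minimum at the reactant end of the path; C2-C8 is 2.26 Å long (bond order 0.06).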